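I read the groups off the drawing: `COC(=O)C[N+:10](=[CH2:2])[CH-:1]/[C:5](C)=[C:6](/C)[CH3:3]>>COC(=O)C[N:10]([CH3:2])/[CH:1]=[C:5](/C)[C:6](C)=[CH2:3]`. C3 is a methyl carbon on C6, and H3 is one of its hydrogens. C6 holds a second methyl group. C6 is double-bonded to C5, and C5 holds a methyl group too. C5 is joined to C1, the carbon with the formal negative charge. C1 is bonded to N10, which has the formal positive charge. N10 is double-bonded to C2, a methylene end. N10 also carries a methylene group bearing the ester group.

The step drawn here, read from left to right, is a [1,6] shift of hydrogen from a methyl group, cis to the dipole on the far carbon of the vinyl group, to the methylene end of a vinyl azomethine ylide, giving an N-methyl-1-aminodiene.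

Now the bonds. H3-C2 forms. H3-C3 breaks. In the drawn product, C3-C6 rises to a double bond and C5-C1 rises to a double bond. C6-C5 drops to a single bond, and so does N10-C2. C2 ends as a methyl group on N10.

I go to the saddle point. It has a single imaginary frequency of 740i cm-1. How long are the two bonds to H3 there? The optimised structure has 1.56 Å for H3-C2 and 1.25 Å for H3-C3 at the transition state. I set these beside the ends of the path, with H3-C3 measuring 1.11 Å at the reactant end of the path and H3-C2 measuring 1.11 Å at the product end of the path.

Next I want a measure of progress. By bond order is meant the Wiberg bond order in the IAO basis, by charge the IAO charge, at B3LYP-D3(BJ)/def2-SVP. How far has each bond come? H3-C2 has made 31% of its change in bond order at the transition state. H3-C3 has made 33% of its change in bond order. I put the two side by side. At the transition state, H3-C3 and H3-C2 are about equally far along.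

Where does this point lie between the two ends? This is an early transition state. How many stages does the path have? Along the path the bonds change in one stage.

What charge does H3 carry on the move? It has 0.13 e on H3 at the reactant end of the path, and the saddle point shows 0.14 e on H3 at the transition state.

Now the cost. Unless something else is named, an energy here is an electronic energy at B3LYP-D3(BJ)/def2-TZVP on geometries from B3LYP-D3(BJ)/def2-SVP in the gas phase and a barrier is counted from the minimum at the reactant end of the path. How high is the climb? The calculation gives a 5.1 kcal/mol barrier in electronic energy above the minimum at the reactant end of the path at B3LYP-D3(BJ)/def2-TZVP//B3LYP-D3(BJ)/def2-SVP in the gas phase. Where does the step end? It closes with a -24.2 kcal/mol reaction energy in electronic energy between the minima at the two ends of the path at B3LYP-D3(BJ)/def2-TZVP//B3LYP-D3(BJ)/def2-SVP in the gas phase.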